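`CO[C@@:6]12[CH:11]=[CH:2][C@@H:3]([O:9][C:4]1=O)[C:8](OC)=[CH:5]2>>CO[c:6]1[cH:11][cH:2][cH:3][c:8](OC)[cH:5]1.O=[C:4]=[O:9]`

`CO[C:8]1=[CH:5][C@@:6]2(C(F)(F)F)[C:4](=O)[O:9][C@@H:3]1[CH:2]=[CH:11]2>>O=[C:4]=[O:9].CO[c:8]1[cH:3][cH:2][cH:11][c:6](C(F)(F)F)[cH:5]1`

Read from left to right, both reactions drawn here are of one class: each is a retro-Diels-Alder loss of carbon dioxide from the bicyclic adduct of a 2-pyrone and an alkyne.

The one change between the two structures is the group on C6: the methoxy member carries a methoxy group there, the trifluoromethyl member a trifluoromethyl group. C6 is a reacting atom, one end of the bond C6-C4 that breaks. The rest of the drawing is the same in both members, atom labels included. Each reactant is a bicycle with bridgehead carbons C3 and C6, joined by three bridges. Two bridges are alkene units, with C11 double-bonded to C2 and C5 double-bonded to C8. The third is the ester bridge, where C4 carries a carbonyl oxygen and is single-bonded to the ring oxygen O9, which in turn is bonded to C3. C8 carries a methoxy group in both members, and it stands next to C3, a reacting atom. Two bonds break, C6-C4 and C3-O9, and no bond forms between atoms that were apart. O9-C4 rises to a double bond, and C4 and O9 leave as carbon dioxide. C6-C11, C6-C5, C2-C3 and C3-C8 gain double-bond character as the six carbons of the remaining ring become a benzene ring. That ring carries its groups on C6 and C8, with C5 between them: two methoxy groups from the methoxy member, a trifluoromethyl group and a methoxy group from the trifluoromethyl member.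

The two barriers have the same kind of zero: the reactant at its lowest located minimum; two barriers that lie 1.0 kcal/mol or less apart count as too close to call; both kinds of energy rest on the geometries computed at B3LYP-D3(BJ)/def2-SVP, and the harmonic frequencies are computed there too; all barriers here come from one level, B3LYP-D3(BJ)/def2-SVP, in the gas phase; to get the zero-point-corrected energy, the harmonic vibrations' zero-point energy is added to the electronic energy.

In electronic energy one finds a barrier of 14.5 kcal/mol for the methoxy member and of 16.6 kcal/mol for the trifluoromethyl member; the methoxy member's is the lower by 2.1 kcal/mol.

For the methoxy member the barrier in the zero-point-corrected energy is 13.0 kcal/mol, for the trifluoromethyl member it is 14.8 kcal/mol; between the two lies a gap of 1.8 kcal/mol, the methoxy member being the lower.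

From electronic energy to the zero-point-corrected energy the methoxy member's barrier moves by -1.5 kcal/mol and the trifluoromethyl member's by -1.8 kcal/mol; the gap, the trifluoromethyl member's barrier less the methoxy member's, goes from +2.1 kcal/mol to +1.8 kcal/mol: a move of 0.3 kcal/mol.

Taking the counted pairs of the class together, 329 pairs of 247 reactions, the median size of a barrier's move is 1.7 kcal/mol, that of a gap's move 0.1 kcal/mol; 0.2 kcal/mol or less is the move of eight gaps in ten; of the 129 pairs with a called gap in electronic energy the order is the same in the zero-point-corrected energy for 123, the other way round for none and too close to call for 6; this pair is one of those counted.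

When a further pair of the class is taken up, take the gap in electronic energy as the estimate of the gap in the zero-point-corrected energy, usually to within 0.2 kcal/mol; a barrier by itself moves by 1.7 kcal/mol in the median, at least twice as far as a gap (0.1 kcal/mol); none of these numbers says how accurate the harmonic treatment is.

This pair's gap moves by 0.3 kcal/mol, beyond the allowance of 0.2 kcal/mol; the order of the two holds, with the methoxy member the lower in electronic energy as in the zero-point-corrected energy.

How often such an estimate holds was counted on some computed cases of the class; for further cases it may hold less often.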